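Start with the ring: at the saddle point of `CCOC(=O)[C@H:4]([CH:2]=[CH2:3])[O:1][C:6]#[N:9]>>CCOC(=O)/[CH:4]=[CH:2]/[CH2:3][N:9]=[C:6]=[O:1]` the reacting atoms form a ring of six, running O1, C4, C2, C3, N9, C6 and back to O1.

Now the structures, read slowly. The reactant is `[CH2:3]=[CH:2][C@H:4]([O:1][C:6]#[N:9])C(=O)OCC`. C4 is a stereocentre carrying a hydrogen, the ethyl ester group, a vinyl group made of C2 and C3, and O1. O1 in turn carries the cyano group, with C6 triple-bonded to N9. So this is an allylic cyanate: the oxygen stands on one end of the three-carbon allyl unit C4, C2, C3, and N9 is the terminal atom of the chain.

The product is `CCOC(=O)/[CH:4]=[CH:2]/[CH2:3][N:9]=[C:6]=[O:1]`. The chain now runs from the ester carbon through C4 and C2 to C3, and C3 carries N9, with C6 double-bonded to both N9 and O1. An isocyanate, then, on a methylene end. The stereocentre at C4 is gone: C4 is an alkene carbon bearing the ester group, and the double bond is drawn trans.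

What has to change can be read straight off the two drawings. N9-C3 forms. O1-C4 breaks. C6-O1 rises to a double bond, and C4-C2 rises to a double bond. C2-C3 drops to a single bond, and N9-C6 drops from a triple to a double bond. That makes one bond formed, one broken and four changing order, and those six are all the bonds of the ring at the saddle point. The group travels from one end of the allyl unit to the other and turns round on the way, attached through oxygen in the reactant and through nitrogen in the product. The ethyl ester itself is drawn unchanged on both sides.

Each number in a solvent rests on single points at the gas-phase geometries, in electronic energy at B3LYP-D3(BJ)/def2-SVP, and is set against the gas phase; the barrier is counted from the minimum at the reactant end of the path; up to 0.5 kcal/mol counts as about the same. In the calculation this step has a barrier of 10.9 kcal/mol in the gas phase. With the conductor-like model, acetonitrile lowers the barrier by 0.9 kcal/mol; toluene lowers it by 0.4 kcal/mol: the second counts as about the same as in the gas phase. The ester group stands on C4 and lies outside the ring of reacting atoms at the saddle point. With SMD, acetonitrile lowers the barrier by 1.7 kcal/mol; toluene lowers it by 1.1 kcal/mol. C3 is the methylene end of the vinyl group in the reactant. Between the conductor-like model and SMD the barrier differs most for acetonitrile: by 0.8 kcal/mol, SMD's being the lower. By charge is meant the IAO charge. The labelled atoms are, as drawn, the cyanate oxygen O1, the cyano carbon C6 and nitrogen N9, and the allyl carbons C4, C2 and C3; at them N9-C3 forms, O1-C4 breaks, C6-O1 and C4-C2 rise to double bonds, C2-C3 drops to a single bond and N9-C6 drops from a triple to a double bond. At the transition state the labelled atoms bear about as much charge, signs aside, as at the reactant end of the path. Of every 100 steps computed alike whose labelled atoms bear about as much charge, signs aside, at the transition state, acetonitrile in the conductor-like model lowers the barrier in 51, leaves it about the same in 33 and raises it in 16: this step is one of the 51 with the lower barrier; in SMD acetonitrile lowers this step's barrier.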